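The groups at the reacting atoms can be read off the drawing of `C/[CH:9]=[N:1]/O.[H]/N=[CH:8]/[NH:6]C>>[H]/N=[CH:8]/[CH:9](C)[N:1](O)[NH:6]C`: a methyl group and a hydrogen on C9, a hydroxyl group on N1, a hydrogen and an imine nitrogen on C8, a methyl group and a hydrogen on N6. In this step a carbon-carbon bond forms, a nitrogen-nitrogen bond forms, a carbon-nitrogen bond breaks and a carbon-nitrogen double bond becomes a single bond; the steps of its class, steps that start from two molecules, taken from a public data set and computed anew, all share this pattern of bonds between the same elements. The class takes in which changing bonds share an atom and leaves out all else in a structure; in size the members go up to 10 non-hydrogen atoms.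

Which molecules meet? The one carrying C9 and N1 is an oxime, with C9 doubly bonded to N1. The one carrying C8 and N6 is an amidine: C8 is doubly bonded to an imine nitrogen that bears a hydrogen, and singly bonded to N6, the amine nitrogen.

Which bonds change, and between which atoms? C8-C9 forms, joining the amidine carbon to the oxime carbon. N6-N1 forms, joining the amine nitrogen to the oxime nitrogen. N6-C8 breaks. C9-N1 drops to a single bond. At the saddle point, C8, C9, N1 and N6 make up a ring of four atoms.

What is new in the product? It is an open chain with a new carbon-carbon bond and a new nitrogen-nitrogen bond. C9 now bears C8 and N1; N1 now bears N6 as well as C9; C8 now bears C9 in place of N6.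

One level throughout, B3LYP-D3(BJ)/def2-SVP, gas phase, geometries and harmonic frequencies included; in this class two molecules meet at the saddle point; each barrier is taken from the separated molecules. The energy that vibrations keep at absolute zero, the zero-point energy, differs between starting point and saddle point: that difference is added to the electronic barrier. In electronic energy the barrier is 76.5 kcal/mol, with zero-point energy 77.3 kcal/mol: this step's correction comes to +0.8 kcal/mol. The class is counted over 44 steps: their median correction is +0.7 kcal/mol, and four in five of them fall between 0.0 kcal/mol and +1.3 kcal/mol; the step told here lies inside that range. Adding 0.7 kcal/mol to the electronic barrier of each of these steps gave the one with zero-point energy to within 0.7 kcal/mol in at least four cases in five: the margin to keep. Here: 76.5 kcal/mol plus 0.7 kcal/mol makes 77.2 kcal/mol, against 77.3 kcal/mol computed: 0.1 kcal/mol apart, inside the margin.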